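`[Pd+:5](<-[P:2](C1CCCCC1)(C1CCCCC1)C1CCCCC1)(<-[OH:4][B-:6](O)([c:1]1ccc(cc1)F)O)[c:3]1n(nc(c1/C=N/OCc1snnc1CCC)C)C`

Next to the metal Pd5 sit a phosphorus donor, the pyrazole ring carbon C3 and the hydroxyl oxygen O4, which also belongs to the boron centre: `[Pd+:5](<-[P:2](C1CCCCC1)(C1CCCCC1)C1CCCCC1)(<-[OH:4][B-:6](O)([c:1]1ccc(cc1)F)O)[c:3]1n(nc(c1/C=N/OCc1snnc1CCC)C)C>>[Pd:5](<-[OH:4][B:6](O)O)(<-[P:2](C1CCCCC1)(C1CCCCC1)C1CCCCC1)([c:1]1ccc(F)cc1)[c:3]1n(nc(C)c1/C=N/OCc1c(nns1)CCC)C`. The phosphine is tricyclohexylphosphine, bound through P2. The pyrazole carries methyl groups on a ring nitrogen and a ring carbon, along with an oxime ether side chain that ends in a thiadiazole ring bearing a propyl group. Boron B6 holds hydroxyl groups, O4 among them, and a para-fluorophenyl ring through C1; this aryl group is the one that moves. In kind, the step is a transmetalation from boron to palladium. Pd5-C1 forms and C1-B6 breaks. The origin of both energies and geometries is OrbMol v2 (a neural network potential).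

Does the aryl group already reach the metal before the transfer begins? The drawing leaves it out, but C1 bridges B6 and Pd5 from the start. Which groups face each other across palladium during the passage? At the top C1 stands opposite P2, and O4 opposite C3. How far has the aryl group travelled by the saddle? Pd5-C1 goes from 2.32 Å at the outset to 2.14 Å at the top and to 2.04 Å at the finish. C1-B6 is 1.65 Å at the outset and 1.98 Å at the top. What happens to the boron centre meanwhile? The total of the angles between the oxygens at B6 reads 341° at the top, against 328° at the outset and 360° at the finish. Does the oxygen keep its place on the metal? Pd5-O4 goes from 2.11 Å at the outset to 2.14 Å at the top. The potential aims to copy ωB97M-V with def2-TZVPD. How do the remaining positions at palladium respond? Pd5-P2 moves from 2.26 Å through 2.32 Å at the top to 2.38 Å, and the angle C3-Pd5-O4 runs from 174° through 170° at the top to 172°. Numbers mean gas-phase electronic energy, measured from the starting minimum. The path from the borate to the aryl palladium product crosses a saddle point 10.6 kcal/mol above the start. The path was followed from a single initial conformer. The second minimum sits 1.8 kcal/mol below the first, and the product faces a return barrier of 12.4 kcal/mol. The other steps of the cycle were not computed.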